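Two molecules stand on the left, and the groups on and beside their reacting atoms can be read straight off the drawing: `CCC[CH2:5][OH:6].CC(C)[N:1]=[CH2:2]>>CCC[CH:5]=[O:6].CC(C)[NH:1][CH3:2]`. As drawn, from left to right, this step is an uncatalysed transfer of two hydrogens from an alcohol to an imine. The alcohol is butanol, `CCC[CH2:5][OH:6]`. Its carbon C5 stands at the end of a propyl chain and bears that chain, the oxygen O6 and two hydrogens, one of them the named H5. O6 carries the named hydrogen H6. The imine is `[CH2:2]=[N:1]C(C)C`. Its nitrogen N1 carries an isopropyl group and is double-bonded to C2, a methylene end with two hydrogens and no carbon group. H5 passes from carbon to carbon: H5-C5 breaks and H5-C2 forms. H6 passes from oxygen to nitrogen: O6-H6 breaks and H6-N1 forms. C5-O6 rises to a double bond, and C2-N1 drops to a single bond. The new molecules are butanal, `CCC[CH:5]=[O:6]`, with its carbonyl group at C5 and O6, and the secondary amine `[CH3:2][NH:1]C(C)C`, in which C2 is now a methyl group on N1 and N1 bears the former H6 beside the isopropyl group. One level throughout, B3LYP-D3(BJ)/def2-SVP, geometries and harmonic frequencies included; 298.15 K, ideal gases at 1 atm each; in this class two molecules meet at the saddle point; each barrier is taken from the separated molecules. A free energy of activation holds more than the electronic barrier: the changes in zero-point energy and thermal enthalpy, and the entropy change times minus the temperature. This step's barrier goes from 17.5 kcal/mol in electronic energy to 27.9 kcal/mol in free energy: by +10.4 kcal/mol. Two molecules become one unit at the saddle point, so free motion turns into vibration: the entropy term alone comes to +13.0 kcal/mol. The class is counted over 188 steps: their median correction is +10.3 kcal/mol, and four in five of them fall between +9.7 kcal/mol and +11.9 kcal/mol; the step told here lies inside that range. The class's lesson for a further step: electronic barrier plus 10.3 kcal/mol for the barrier in free energy; a margin of 1.6 kcal/mol covered at least four in five counted steps. Tried on this step: 17.5 kcal/mol and 10.3 kcal/mol add up to 27.8 kcal/mol; the calculation gives 27.9 kcal/mol: 0.1 kcal/mol off, inside the margin. This step's electronic barrier is better taken from ωB97M-V/def2-TZVP, which on the same geometries gives 28.3 kcal/mol.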